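How far does the barrier of this step depend on the level of theory?

Two bonds have to be made in `CO[C:3]1=[CH:4]C[CH:8]=[CH:7]1.CC(=O)OC[CH:1]=[O:2]>>CO[C:3]1=[CH:7][C@@H:8]2C[C@H:4]1[O:2][C@@H:1]2COC(C)=O`: C8-C1 and C4-O2. Let us read the drawing slowly. The five-membered ring carries a methoxy group on C3, and C3-C4 and C8-C7 are its two double bonds. Its partner brings the aldehyde unit C1-O2, with the acetoxymethyl group on C1. In the same step, C1-O2 drops to a single bond, C3-C4 drops to a single bond, C8-C7 drops to a single bond and C7-C3 rises to a double bond.

The step drawn here, read from left to right, is a hetero-Diels-Alder reaction of a diene with a heterodienophile.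

The saddle point and the minima on both sides were optimised at B3LYP-D3(BJ)/def2-SVP, and every other level here is a single point on those geometries. At the saddle point the reacting atoms form a ring of six atoms, and the shape is endo, with acetoxymethyl as the reference group.

How high is the barrier at the geometry's own level, and what is the reaction energy? What do the other levels give for those two numbers?

One convention before any number: energies are given in electronic energy at B3LYP-D3(BJ)/def2-SVP in the gas phase and a barrier is counted from the separated molecules, unless something else is named. In the calculation, the climb to the saddle point comes out as a barrier of 16.1 kcal/mol at B3LYP-D3(BJ)/def2-SVP in the gas phase, in electronic energy, above the separated molecules. For the step as a whole there is a -13.4 kcal/mol reaction energy at B3LYP-D3(BJ)/def2-SVP in the gas phase, in electronic energy, between the separate, relaxed molecules of the two sides.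

Now the single points, one functional after another. The opening one yields a barrier of 22.5 kcal/mol at B3LYP/6-31G(d)//B3LYP-D3(BJ)/def2-SVP in the gas phase, in electronic energy, above the separated molecules. Beside that barrier stands a -7.1 kcal/mol reaction energy at B3LYP/6-31G(d)//B3LYP-D3(BJ)/def2-SVP in the gas phase, in electronic energy, between the separate, relaxed molecules of the two sides. In electronic energy in the gas phase, the change from B3LYP-D3(BJ)/def2-SVP to B3LYP/6-31G(d)//B3LYP-D3(BJ)/def2-SVP raises the barrier, counted from the separated molecules, by 6.4 kcal/mol.

The next single point keeps that basis set under another functional. Its climb comes out as a barrier of 18.0 kcal/mol at M06-2X/6-31G(d)//B3LYP-D3(BJ)/def2-SVP in the gas phase, in electronic energy, above the separated molecules. With it goes a -20.0 kcal/mol reaction energy at M06-2X/6-31G(d)//B3LYP-D3(BJ)/def2-SVP in the gas phase, in electronic energy, between the separate, relaxed molecules of the two sides. In electronic energy in the gas phase, the change from B3LYP-D3(BJ)/def2-SVP to M06-2X/6-31G(d)//B3LYP-D3(BJ)/def2-SVP raises the barrier, counted from the separated molecules, by 1.9 kcal/mol.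

The remaining two levels each bring a new functional and a new basis set. One of them yields a barrier of 16.6 kcal/mol at PBE0-D3(BJ)/def2-TZVP//B3LYP-D3(BJ)/def2-SVP in the gas phase, in electronic energy, above the separated molecules. Beside that barrier stands a -16.4 kcal/mol reaction energy at PBE0-D3(BJ)/def2-TZVP//B3LYP-D3(BJ)/def2-SVP in the gas phase, in electronic energy, between the separate, relaxed molecules of the two sides. In electronic energy in the gas phase, the change from B3LYP-D3(BJ)/def2-SVP to PBE0-D3(BJ)/def2-TZVP//B3LYP-D3(BJ)/def2-SVP moves the barrier, counted from the separated molecules, by 0.5 kcal/mol: the two values count as about the same.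

The other one yields a barrier of 20.7 kcal/mol at ωB97X-D/6-311+G(d,p)//B3LYP-D3(BJ)/def2-SVP in the gas phase, in electronic energy, above the separated molecules. With it goes a -13.4 kcal/mol reaction energy at ωB97X-D/6-311+G(d,p)//B3LYP-D3(BJ)/def2-SVP in the gas phase, in electronic energy, between the separate, relaxed molecules of the two sides. In electronic energy in the gas phase, the change from B3LYP-D3(BJ)/def2-SVP to ωB97X-D/6-311+G(d,p)//B3LYP-D3(BJ)/def2-SVP raises the barrier, counted from the separated molecules, by 4.6 kcal/mol.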